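The bonds to be made and broken carry their atom labels in the reaction as drawn, `C=[C:8]=[CH2:6].C[CH2:2][CH3:7]>>C=[CH:8][CH3:6].C[CH:2]=[CH2:7]`. Steps of two public data sets, computed anew, with the same pattern of forming, breaking and order-changing bonds between the same elements make up its class. C6-H7 and C8-H2 are the two bonds that form, and C7-H7 and C2-H2 are the two that break. The molecule on the left is allene, a row of three carbons joined by two cumulated double bonds. C8 is its central carbon, which bears no hydrogen as drawn, and C6 is one of its two methylene ends. The other end carries no label and stays doubly bonded to C8. The partner is propane, a saturated chain of three carbons. C2 is its central carbon, a methylene carbon that bears H2 and another hydrogen, along with an unlabelled methyl group. C7 is a terminal methyl carbon that bears H7 and two other hydrogens. H7 passes from C7 to C6, and H2 passes from C2 to C8. Propane thus gives up two hydrogens from neighbouring carbons, and allene receives two on neighbouring carbons. C2-C7 rises to a double bond, and C6-C8 drops to a single bond. At the saddle point the reacting atoms form a ring of six atoms: C2, C7, H7, C6, C8 and H2. Each product is propene: in one, the new double bond joins C2 and C7; in the other, C6 is a new methyl group and C8 bears the former H2.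

Geometries from B3LYP-D3(BJ)/def2-SVP; on them electronic energies in the gas phase, barriers from the separated molecules. +0.4 kcal/mol: by so much this step's barrier moves from M06-2X/def2-TZVP, 50.5 kcal/mol, to ωB97M-V/def2-TZVP, 50.9 kcal/mol. The 71 steps of its class computed alike show +0.4 kcal/mol in the median for that change, eight of ten between -0.2 kcal/mol and +1.1 kcal/mol: this step lies inside that span. A small median move, +0.4 kcal/mol: what counts on a next step of this class computed alike is the allowance, 0.7 kcal/mol around the barrier at M06-2X/def2-TZVP with the median added: it held in eight of ten or more of these steps. For this step the sum is 50.9 kcal/mol and the barrier at ωB97M-V/def2-TZVP 50.9 kcal/mol: 0.0 kcal/mol apart, within the allowance; with nothing added the two barriers lie 0.4 kcal/mol apart; this step is itself among the 71 steps counted.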